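Question: for the ring-forming step `F[C:7](=[CH2:4])[CH:8]=[O:3].CCO[CH:1]=[CH2:6]>>CCO[C@H:1]1[O:3][CH:8]=[C:7](F)[CH2:4][CH2:6]1`, say how the bonds change along the path, where the transition state lies and how high the barrier is.

Start with what the drawn structures show. In `F[C:7](=[CH2:4])[CH:8]=[O:3]` the atoms C4, C7, C8 and O3 make a chain of four. C4 is a methylene end, C7 carries the fluorine, and C8 with O3 is the aldehyde group. In `CCO[CH:1]=[CH2:6]` the ethoxy group sits on C1, and C6 is a methylene end. The product `CCO[C@H:1]1[O:3][CH:8]=[C:7](F)[CH2:4][CH2:6]1` is a six-membered ring with one oxygen in it, and C1 is there bonded to two oxygen atoms. Two bonds form: C4-C6 forms and O3-C1 forms. C7-C8 rises to a double bond. C4-C7 drops to a single bond, C8-O3 drops to a single bond, and C6-C1 drops to a single bond. The reacting atoms form a ring of six atoms at the transition state, and the arrangement is exo.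

Now the expectation from the structures alone. The forecaster reasoned that the aldehyde group and the fluorine should make the four-atom chain the taker of electrons. It reasoned that the ethoxy group should push density onto C6. The strongest contact would then be that of C6 with C4, so the carbon-carbon bond was expected to go first and the carbon-oxygen bond second. The forecaster thought that positive character on C1 would be steadied by the ethoxy oxygen. It reasoned that ring closure by O3 should come at once on the same slope, so no intermediate was expected. The forecaster argued that the push-pull pairing should keep the barrier down. Since the forecaster judged the reaction to be exothermic and driven by that pairing, the transition state should sit early.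

Now the calculation. Two conventions apply throughout: the level is B3LYP-D3(BJ)/def2-SVP in the gas phase and the energies are given in electronic energy, unless something else is named; a barrier is counted from the complex of the two partners. Further, the bond orders are of Wiberg's kind, in the IAO basis and the charges are IAO charges.

Look at the two forming bonds on the reactant side of the summit: at 24% of the stretch of the path in which the bonds change the electronic energy at B3LYP-D3(BJ)/def2-SVP in the gas phase is 14.6 kcal/mol above the complex of the two partners, with C4-C6 at 2.21 Å (bond order 0.27), O3-C1 at 2.51 Å (0.09). The summit is located next: the transition state lies at 36% of the stretch of the path in which the bonds change. On its position: the blind forecast that the transition state would be early holds: judged by how far the bond changes have come, the transition state is early.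

What do the two contacts look like beyond the summit? In the calculation, at 50% of the stretch of the path in which the bonds change the electronic energy at B3LYP-D3(BJ)/def2-SVP in the gas phase is 13.1 kcal/mol above the complex of the two partners, with C4-C6 at 1.74 Å (bond order 0.78), O3-C1 at 2.32 Å (0.29). As for the sequence, the blind forecast that C4-C6 would change before O3-C1 along the path holds: along the path O3-C1 lags behind C4-C6. Concerning the form of the path, the forecast that the path would run in one stage holds: the path runs in one stage.

How high is the summit? The path itself has a barrier in electronic energy above the complex of the two partners at B3LYP-D3(BJ)/def2-SVP in the gas phase that comes to 17.0 kcal/mol. A single-point energy on the same geometries yields a barrier in electronic energy above the complex of the two partners at ωB97M-V/def2-TZVP//B3LYP-D3(BJ)/def2-SVP in the gas phase that comes to 23.0 kcal/mol. The blind forecast of 17.0 kcal/mol for the barrier in electronic energy above the complex of the two partners at B3LYP-D3(BJ)/def2-SVP in the gas phase came out exactly right, which counts as a hit.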